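Start at the reactant end of the path, where every bond stands as drawn in the two starting materials. One of them is `C[c:1]1nc[cH:3][n:2][n:7]1`, a six-membered ring with three nitrogen atoms. A methyl group stands on C1, and N2 and N7 are bonded to each other. C1 and C3 are each bonded to one of these two: C1 to N7, C3 to N2. The other starting material is `C1CC1[C:6]#[CH:8]`, an alkyne with a cyclopropyl group on C6 and a hydrogen on C8.

The whole change, as drawn, is `C[c:1]1nc[cH:3][n:2][n:7]1.C1CC1[C:6]#[CH:8]>>C[c:1]1nc[cH:3][cH:8][c:6]1C1CC1.[N:2]#[N:7]`. Comparing the two sides, C1-C6 and C3-C8 form, while C1-N7 and N2-C3 break. The two alkyne carbons, C6 and C8, take the place of N7 and N2 in the ring, and N2 and N7 leave as dinitrogen. The methyl group on C1 and the cyclopropyl group on C6 end up on neighbouring carbons of the new ring, joined through C1-C6. The hydrogens on C3 and C8 stay where they are.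

As drawn, from left to right, this step is a Diels-Alder reaction of a triazine or pyridazine with an alkyne in which dinitrogen leaves in the same kinetic step. From the saddle point the path followed at this level leads down to the aromatic ring and dinitrogen and passes the bicyclic adduct's geometry without stopping at a minimum.

What the drawing leaves open is the height of the climb and the way the four bonds change. Two conventions come in here. Unless something else is named, barriers are counted from the complex of the two partners and given in electronic energy, in the gas phase, at B3LYP-D3(BJ)/def2-SVP. Also, by bond order is meant the Wiberg bond order in the IAO basis, by charge the IAO charge.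

The four bonds to watch are C1-C6, C3-C8, C1-N7 and N2-C3. On these four, 1% into the stretch of the path in which the bonds change, the electronic energy at B3LYP-D3(BJ)/def2-SVP in the gas phase stands at 19.8 kcal/mol above the complex of the two partners; C1-C6 is 2.63 Å long (bond order 0.07), C3-C8 is 2.40 Å long (0.10), C1-N7 is 1.35 Å long (1.37), N2-C3 is 1.34 Å long (1.42).

Where does the transition state lie? The transition state comes at 17% of the stretch of the path in which the bonds change. How high is that saddle point? The calculation gives a barrier that comes to 28.5 kcal/mol above the complex of the two partners, in electronic energy at B3LYP-D3(BJ)/def2-SVP in the gas phase. Beside it stands a barrier that comes to 30.0 kcal/mol above the complex of the two partners, in electronic energy at ωB97M-V/def2-TZVP//B3LYP-D3(BJ)/def2-SVP in the gas phase. How far have the four bonds come there? At the transition state the four forming and breaking bonds stand, on average, at 20% of their change in bond order; under 40% counts as early and over 60% as late, so it is early; the per cent of the stretch measures something else, the place on the way.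

Do the bonds change together or one after the other? Along the path C3-C8 changes before C1-N7, and along the path C1-C6 changes before N2-C3. Of the two bonds that break, along the path N2-C3 and C1-N7 change together. In numbers, C3-C8 has made half of its change by 26% of the stretch of the path in which the bonds change, and C1-N7 has made half of its change by 67% of that stretch. The path runs in two stages through a single transition state, with no minimum between them.

On C1-C6, C3-C8, C1-N7 and N2-C3 again, 24% into the stretch of the path in which the bonds change, the electronic energy at B3LYP-D3(BJ)/def2-SVP in the gas phase stands at 24.3 kcal/mol above the complex of the two partners; C1-C6 is 2.23 Å long (bond order 0.43), C3-C8 is 1.85 Å long (0.65), C1-N7 is 1.41 Å long (1.14), N2-C3 is 1.42 Å long (1.10).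

From the point at 24% of that stretch the energy has 115.9 kcal/mol yet to fall to the minimum at the product end of the path. The step has a reaction energy of -91.6 kcal/mol between the minima at the two ends of the path, in electronic energy at B3LYP-D3(BJ)/def2-SVP in the gas phase.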